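A: The step as drawn: `n1c2CC(NCc3ccco3)=Nc2[c:3]([O-:9])nc1N.Fc1ccc(cc1)[CH2:1][Br:2]>>c1ccc(CNC2=Nc3c(nc(N)n[c:3]3[O:9][CH2:1]c3ccc(F)cc3)C2)o1.[Br-:2]`. C1 is a methylene carbon that carries Br2 and a fluorophenyl ring. O9 bears the formal negative charge and sits on C3, a ring carbon with a ring nitrogen on one side and a fusion carbon on the other. The amino group stands on the same six-membered ring, at the carbon between the two ring nitrogens.

B: Which bonds have to change?

A: O9-C1 forms and C1-Br2 breaks. Bromide is one product; the other carries the fluorophenylmethyl group on O9. The step is a displacement of halide from an alkyl halide by an aryloxide.

B: How long are those two bonds at the transition state? And what of C3-O9, the bond between O9 and its ring?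

A: Take the lengths of the two drawn bonds. The fluorobenzyl bromide has a C1-Br2 distance of 1.98 Å at the start of the path. The saddle point shows 2.07 Å for O9-C1 and 2.45 Å for C1-Br2 in the transition structure. The product has O9-C1 at 1.46 Å at the path's end. GFN2-xTB provided both the charges and the Wiberg bond orders.

B: Then the three bonds at the transition state: what are their bond orders?

A: The calculation gives a bond order of 0.29 for O9-C1 at the saddle point, with a bond order of 0.49 for C1-Br2 and a bond order of 1.40 for C3-O9.

B: O9 carries the formal charge in the drawn substrate. Which partner gives electrons at that point, and which receives them?

A: The substrate has given up charge at the transition state, and the fluorobenzyl bromide has taken up charge at the transition state.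

B: How high is the barrier for this step?

A: Both energies and geometries were computed with OrbMol v2 (a neural network potential). Barriers count from the complex of both partners, in gas-phase free energy (1 atm, 298 K, low modes after Grimme), where nothing else is named. The calculation gives a 14.2 kcal/mol barrier. The path started from a single starting conformer. The potential was trained to match ωB97M-V/def2-TZVPD.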